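`Cc1cccc([C:2](=[O:4])[CH2:3][C:7](=[O:8])[O-:1])c1`

The side chain of the reactant joins two carbonyl-type carbons through a single methylene carbon. C2 is the ketone carbon, bonded to O4, to the ring and to C3. C3 carries two hydrogens and is bonded to C7, the carbon of the carboxylate group, which bears O8 and the formally charged O1. The six-membered ring carries a methyl group meta to the side chain, and the ring stands on C2 on both sides of the arrow. The step as drawn is `Cc1cccc([C:2](=[O:4])[CH2:3][C:7](=[O:8])[O-:1])c1>>Cc1cccc([C:2]([O-:4])=[CH2:3])c1.[C:7](=[O:8])=[O:1]`. As drawn, from left to right, this step is a loss of carbon dioxide from a beta-keto carboxylate. One bond breaks in the drawing, C7-C3. On the right, C7 has two oxygens as its only neighbours, and the carbon skeleton of the other product ends in C3, a methylene end doubly bonded to C2. The formal negative charge stands on O1 at the left and on O4 at the right. Reading the two sides against each other, O1-C7 rises to a double bond, C3-C2 rises to a double bond, and C2-O4 drops to a single bond.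

The bond to follow along the path is C7-C3, and the bond orders are of Wiberg's kind, in the IAO basis. Energies are given in electronic energy at B3LYP-D3(BJ)/ma-def2-SVP (with p functions on hydrogen) in a conductor-like polarizable continuum model of water and a barrier is counted from the minimum at the reactant end of the path, unless something else is named; the geometries were optimised in that medium too. The path has a single stage. At which point of the stretch has the change in C7-C3 reached its midway mark? C7-C3 is half changed at 46% of the stretch of the path in which the bonds change. How long is C7-C3 at the centre of the stretch, and how high does the energy stand there? 50% into the stretch of the path in which the bonds change, the electronic energy at B3LYP-D3(BJ)/ma-def2-SVP (with p functions on hydrogen) in a conductor-like polarizable continuum model of water stands at 21.5 kcal/mol above the minimum at the reactant end of the path; C7-C3 is 2.19 Å long (bond order 0.41). Where does the transition state lie? The transition state comes at 79% of the stretch of the path in which the bonds change. How far has the bond change come at that saddle point? Judged by how far the bond change has come at the transition state, 85% (under 40% early, over 60% late), the transition state is late; the per cent of the stretch says where it lies on the way, which is another measure. How high is the saddle point? The climb to it comes out as a barrier of 25.1 kcal/mol at B3LYP-D3(BJ)/ma-def2-SVP (with p functions on hydrogen) in a conductor-like polarizable continuum model of water, in electronic energy, above the minimum at the reactant end of the path. Beside it stands a barrier of 24.2 kcal/mol at ωB97M-V/def2-TZVP//B3LYP-D3(BJ)/ma-def2-SVP (with p functions on hydrogen) in a conductor-like polarizable continuum model of water, in electronic energy, above the minimum at the reactant end of the path. How far apart are C7 and C3 close to the end of the stretch, and what is the energy there? 96% into the stretch of the path in which the bonds change, the electronic energy at B3LYP-D3(BJ)/ma-def2-SVP (with p functions on hydrogen) in a conductor-like polarizable continuum model of water stands at 24.7 kcal/mol above the minimum at the reactant end of the path; C7-C3 is 2.74 Å long (bond order 0.06). For the step from reactant to products, the calculation finds a reaction energy of 23.4 kcal/mol at B3LYP-D3(BJ)/ma-def2-SVP (with p functions on hydrogen) in a conductor-like polarizable continuum model of water, in electronic energy, between the minima at the two ends of the path.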